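`CO[C:4]1=[CH:5][C:9](=O)[C@H:6]1C(F)(F)F>>CO/[C:4]([CH:5]=[C:9]=O)=[CH:6]\C(F)(F)F`

`CO[C:4]1=[CH:5][C:9](=O)[C@H:6]1CC#N>>CO/[C:4]([CH:5]=[C:9]=O)=[CH:6]\CC#N`

One class holds both reactions shown: taken from left to right as drawn, either one is an electrocyclic ring opening of a cyclobutenone to a vinylketene.

Notes to self, reading the drawings. Common to both reactions: the four labelled carbons C4, C5, C9 and C6, and the bonds that change among them. On the left-hand side of the trifluoromethyl member and of the cyanomethyl member alike, these four carbons form a four-membered ring. C4 carries the methoxy group and is double-bonded to C5, C5 is joined to the carbonyl carbon C9, C9 is joined to C6, and C6, which also carries a hydrogen, is joined to C4. The right-hand side is an open chain with no ring. Changes, for both at once: C9-C6 breaks. C9-C5 rises to a double bond, which makes the ketene unit, with C9 double-bonded to its oxygen as well. C4-C6 rises to a double bond. C5-C4 drops to a single bond.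

The one group that differs stands on C6. In the trifluoromethyl member, the carbon of the trifluoromethyl group is bonded directly to C6. In the cyanomethyl member, the cyanomethyl group is bonded to C6 through its methylene carbon, and the cyano group stands on that methylene carbon. On both sides the group is on an atom whose bonds change: a ring carbon on the left, an end of the new double bond on the right.

Structures are not part of the comparison: reactants and products are the gas-phase ones in both media; two reaction energies within 1.0 kcal/mol of each other are too close to call; otherwise the more negative one is named as the lower; right-hand side less left-hand side, taken between the reactant and the product, each at its lowest located minimum: that is either member's reaction energy; neither the kind of energy nor the level changes: each number is an electronic reaction energy at B3LYP-D3(BJ)/def2-SVP.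

In the gas phase, 6.3 kcal/mol is computed as the reaction energy of the trifluoromethyl member, 4.7 kcal/mol as that of the cyanomethyl member; the two differ by 1.6 kcal/mol, with the cyanomethyl member the lower.

In a conductor-like polarizable continuum model of toluene the reaction energy of the trifluoromethyl member is 7.5 kcal/mol and that of the cyanomethyl member 6.4 kcal/mol; the difference comes to 1.1 kcal/mol, and the lower value belongs to the cyanomethyl member.

The cyanomethyl member's reaction energy less the trifluoromethyl member's equals the energy of an exchange on paper, in which the cyanomethyl member's reaction runs forwards and the trifluoromethyl member's backwards.

The shifts from the gas phase to the conductor-like model of toluene are +1.2 kcal/mol (the trifluoromethyl member) and +1.7 kcal/mol (the cyanomethyl member); the difference was -1.6 kcal/mol and becomes -1.1 kcal/mol: a change of 0.5 kcal/mol.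

The count for this class covers 275 pairs built from 256 reactions: the median sizes are 1.0 kcal/mol for the shift of a reaction energy and 0.3 kcal/mol for the change of a difference; in eight pairs out of ten the change stays at 0.5 kcal/mol or less; of 198 pairs with a lower member in the gas phase, that member is still the lower in the conductor-like model of toluene in 188, the other one in none, and the call is too close in 10; this pair was itself counted.

For one more pair from the class, take the difference as it stands in the gas phase and use that value in the conductor-like model of toluene: eight pairs out of ten stay within 0.5 kcal/mol; of the 198 ranked pairs the ranking survives in 188; for a single reaction energy the median shift is 1.0 kcal/mol, two times the difference's 0.3 kcal/mol or more; agreement between the two settings is counted; the accuracy of the continuum model is a separate matter.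

This pair's own difference changes by 0.5 kcal/mol between the two settings, within the rule's 0.5 kcal/mol; in the gas phase as in the conductor-like model of toluene, the lower reaction energy belongs to the cyanomethyl member.

How often such an estimate holds was counted on some computed cases of the class; for further cases it may hold less often.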